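`COC(=O)[N:5]=[N+:2]=[N-:3].C[C:9](C)=[CH:8]C(=O)C(F)(F)F`

Every member starts from the same azide, `COC(=O)[N:5]=[N+:2]=[N-:3]`. Its three nitrogen atoms form a chain: N5 carries the ester group, N2 stands in the middle with the formal positive charge, and N3 at the far end carries the formal negative charge. The other partner is an alkene. Its C9 bears two methyl groups, and its C8 bears one hydrogen and one further group. That further group is the one thing that changes from member to member.

Which bonds change? The drawn reaction of the trifluoroacetyl member answers for all four: `COC(=O)[N:5]=[N+:2]=[N-:3].C[C:9](C)=[CH:8]C(=O)C(F)(F)F>>COC(=O)[N:5]1[N:2]=[N:3][C:9](C)(C)[C@H:8]1C(=O)C(F)(F)F`. N5-C8 forms and N3-C9 forms, and a ring closes through N5, N2, N3, C9 and C8. C8-C9 drops to a single bond, and N5-N2 drops to a single bond as well. C9 keeps its two methyl groups, and C8 keeps its hydrogen and its varied group. At the transition state the reacting atoms form a ring of five atoms in all four members.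

Where do the members differ? On C8 itself, a reacting atom. In the trifluoroacetyl member, `C[C:9](C)=[CH:8]C(=O)C(F)(F)F`, C8 carries a carbonyl carbon with a trifluoromethyl group behind it. In the methoxycarbonyloxy member, `COC(=O)O[CH:8]=[C:9](C)C`, an oxygen atom joins C8 to a carbonyl carbon that bears a methoxy group. In the ethyl member, `CC[CH:8]=[C:9](C)C`, C8 carries a methylene carbon and then a methyl group. The ethoxy member, `CCO[CH:8]=[C:9](C)C`, again has oxygen on C8, with an ethyl group behind it. Two of the groups thus reach C8 through oxygen, and two reach it through carbon.

What should these groups do to the barrier? The forecaster reasoned that the ester group on N5 would drain electron density from the azide and would make it a good acceptor. It reasoned that the ranking would turn on how the group on C8 would tune the alkene electronically. The ethoxy group was expected to make the alkene a strong donor and to push density onto C9, the carbon that would bond to N3. The forecaster expected the lowest barrier for that member from this match of donor alkene and acceptor azide.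

The forecaster thought that the methoxycarbonyloxy group would donate through oxygen too. It reasoned that the lone pair would be shared with the group's own carbonyl and that the barrier would stand above the ethoxy one. The trifluoroacetyl group was expected to act as a powerful acceptor, with a very low-lying empty orbital that could take density from the azide. The forecaster judged that strong polarization in either direction would lower a cycloaddition barrier more than a muted donor would, so the trifluoroacetyl member should fall below the methoxycarbonyloxy member. The ethyl group would neither donate nor accept appreciably, and the forecaster expected the highest barrier for that member.

How high are the barriers, then? Energies are given in electronic energy at ωB97M-V/def2-TZVP//B3LYP-D3(BJ)/def2-SVP in the gas phase and a barrier is counted from the separated molecules, unless something else is named. The blind forecast that the barriers would rise in the order the ethoxy member, the trifluoroacetyl member, the methoxycarbonyloxy member and the ethyl member does not hold: in rising order of the barrier in electronic energy above the separated molecules at ωB97M-V/def2-TZVP//B3LYP-D3(BJ)/def2-SVP in the gas phase: the ethoxy member, 15.6 kcal/mol; the ethyl member, 20.2 kcal/mol; the methoxycarbonyloxy member, 21.4 kcal/mol; the trifluoroacetyl member, 23.5 kcal/mol. Across the series the calculation finds a range of 7.9 kcal/mol between the lowest and the highest value of the barrier in electronic energy above the separated molecules at ωB97M-V/def2-TZVP//B3LYP-D3(BJ)/def2-SVP in the gas phase in the series. A second reading of the same structures gives a range of 7.6 kcal/mol between the lowest and the highest value of the barrier in electronic energy above the separated molecules at B3LYP-D3(BJ)/def2-SVP in the gas phase in the series.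

Which other quantity moves from member to member? The first one to set beside the barriers is the energy of the whole step, from the two separate molecules to the closed ring. In the calculation, in rising order of the reaction energy in electronic energy between the separate, relaxed molecules of the two sides at ωB97M-V/def2-TZVP//B3LYP-D3(BJ)/def2-SVP in the gas phase: the ethoxy member, -35.5 kcal/mol, and the methoxycarbonyloxy member, -35.5 kcal/mol, about the same; the ethyl member, -34.1 kcal/mol; the trifluoroacetyl member, -27.1 kcal/mol.

Does the reaction energy go along with the barrier here?

Among the four members, in four of the five pairs that differ in both, the lower barrier in electronic energy above the separated molecules at ωB97M-V/def2-TZVP//B3LYP-D3(BJ)/def2-SVP in the gas phase goes with the lower reaction energy between the separate, relaxed molecules of the two sides, in the other one with the higher; in one further pair the barrier differs though the reaction energy does not.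

Now the N5-C8 distance at the transition state, on the bond that reaches the carbon with the varied group. For the optimised structures, in rising order of the length of N5-C8 at the transition state: the trifluoroacetyl member, 2.13 Å; the methoxycarbonyloxy member, 2.22 Å; the ethyl member, 2.26 Å; the ethoxy member, 2.37 Å.

Does the N5-C8 distance go along with the barrier?

Among the four members, the N5-C8 distance at the transition state shrinks as the barrier in electronic energy above the separated molecules at ωB97M-V/def2-TZVP//B3LYP-D3(BJ)/def2-SVP in the gas phase rises.

The other end of the azide comes next, where N3 meets the carbon with the two methyl groups. Computed for all four, in rising order of the length of N3-C9 at the transition state: the trifluoroacetyl member, 2.02 Å, and the ethoxy member, 2.05 Å, about the same; the ethyl member, 2.09 Å, and the methoxycarbonyloxy member, 2.11 Å, about the same.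

And the N3-C9 distance, does it go along with the barrier?

Among the four members, in two of the four pairs that differ in both, the lower barrier in electronic energy above the separated molecules at ωB97M-V/def2-TZVP//B3LYP-D3(BJ)/def2-SVP in the gas phase goes with the shorter N3-C9 distance at the transition state, in the other two with the longer: the two do not go one way together; in two further pairs the barrier differs though that distance does not.

Bond orders come next. The bond orders are of Wiberg's kind, in the IAO basis, at B3LYP-D3(BJ)/def2-SVP. The transition state is early in all four members.

How far have the two new bonds come in each member? The two forming bonds have made 39% of their change in bond order on average at the transition state of the trifluoroacetyl member, and the two forming bonds have made 33% of their change in bond order on average at the transition state of the methoxycarbonyloxy member. The two forming bonds have made 34% of their change in bond order on average at the transition state of the ethyl member, and the two forming bonds have made 32% of their change in bond order on average at the transition state of the ethoxy member.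

How evenly do the two bonds change? The calculation expresses this as one number for each member: in rising order of the synchronicity at the transition state: the ethoxy member, 0.66; the ethyl member, 0.84, and the methoxycarbonyloxy member, 0.85, and the trifluoroacetyl member, 0.88, about the same. The ethoxy member has one fact of its own to add. At the transition state of the ethoxy member, N3-C9 is further along than N5-C8.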